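I start from the drawn step: `CC(=O)[c:9]1nc[cH:2][n:1][n:3]1.c1ccc(C[C:4]#[CH:5])nc1>>CC(=O)[c:9]1nc[cH:2][c:4](Cc2ccccn2)[cH:5]1.[N:1]#[N:3]`. C9 carries the acetyl group. It sits in the ring between N3 and a ring nitrogen that bears no label. C2 carries a hydrogen and stands next to N1. N1 and N3 are bonded to each other. The first reactant's ring has six atoms, three of them nitrogen. In the alkyne, C4 carries the methylene group that links it to the pyridine ring. C5 carries a hydrogen. So the carbon with the acetyl group meets the hydrogen end of the alkyne, and the carbon with the hydrogen meets the end with the methylene group.

Two bonds must form, C9-C5 and C2-C4. Two must break, C9-N3 and N1-C2. N3-N1 ends as the triple bond of dinitrogen. C5-C4 starts as a triple bond and ends as a bond of the new pyridine ring. In the product, C9 still carries the acetyl group and keeps its bond to the unlabelled ring nitrogen. C4 still carries the methylene group.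

The step drawn here, read from left to right, is a Diels-Alder reaction of a triazine or pyridazine with an alkyne in which dinitrogen leaves in the same kinetic step. From the saddle point the path followed at this level leads down to the aromatic ring and dinitrogen and passes the bicyclic adduct's geometry without stopping at a minimum.

Numbers come next. The setting, unless another is named: electronic energy, B3LYP-D3(BJ)/def2-SVP, the gas phase, with a barrier measured from the complex of the two partners. The charges are IAO charges and the bond orders are of Wiberg's kind, in the IAO basis.

Now I walk the path. I watch C9-C5 and C2-C4, then C9-N3 and N1-C2. At 2% of the stretch of the path in which the bonds change, the electronic energy at B3LYP-D3(BJ)/def2-SVP in the gas phase is 17.0 kcal/mol above the complex of the two partners, with C9-C5 at 2.39 Å (bond order 0.12), C2-C4 at 2.53 Å (0.09), C9-N3 at 1.35 Å (1.35), N1-C2 at 1.34 Å (1.42).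

Where does the transition state lie? 17% of the stretch of the path in which the bonds change lies before the transition state. As for its position, early or late is judged here by the bond orders: on average the four forming and breaking bonds have come 20% of their way at the transition state (early under 40%, late over 60%), which makes it early; the place on the way, in per cent of the stretch, is a second measure.

How high does the saddle point stand? The climb comes out as a 24.4 kcal/mol barrier at B3LYP-D3(BJ)/def2-SVP in the gas phase, in electronic energy, above the complex of the two partners. Beside it stands a 26.3 kcal/mol barrier at ωB97M-V/def2-TZVP//B3LYP-D3(BJ)/def2-SVP in the gas phase, in electronic energy, above the complex of the two partners.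

Now the forming bonds. Do C9-C5 and C2-C4 change together, or one after the other? Along the path C9-C5 and C2-C4 change together. Each has its place: C9-C5 has made half of its change by 28% of the stretch of the path in which the bonds change, and C2-C4 has made half of its change by 32% of that stretch.

How do the breaking bonds stand against C9-C5 and C2-C4? Along the path C9-C5 changes before C9-N3, and along the path C9-C5 changes before N1-C2. I check C2-C4 as well: along the path C9-N3 lags behind C2-C4, and along the path N1-C2 lags behind C2-C4. I commit to that sequence. The path runs in two stages through a single transition state, with no minimum between them.

I go on to C9-N3 and N1-C2. At 50% of the stretch of the path in which the bonds change, the electronic energy at B3LYP-D3(BJ)/def2-SVP in the gas phase is 21.6 kcal/mol below the complex of the two partners, with C9-C5 at 1.53 Å (bond order 0.99), C2-C4 at 1.52 Å (0.97), C9-N3 at 1.58 Å (0.83), N1-C2 at 1.53 Å (0.89). The path goes on beyond the point at 50% of that stretch: the energy there is still 78.7 kcal/mol above the minimum at the product end of the path. The calculation finds a reaction energy of -100.3 kcal/mol at B3LYP-D3(BJ)/def2-SVP in the gas phase, in electronic energy, between the minima at the two ends of the path.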